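Bonds to make and change in `O=[C:4]=[CH:8]Br.BrC=[C:5]=[O:7]>>O=[C:4]1[C@H:8](Br)/[C:5](=C\Br)[O:7]1`: C8-C5 and C4-O7 are the two new ones, while C8-C4 and C5-O7, each a double bond in a ketene, drop to single bonds. The step drawn here, read from left to right, is a [2+2] cycloaddition of two ketenes to a 4-alkylidene beta-lactone (the diketene type).

Both partners are the same molecule, a ketene with a bromine on its terminal carbon, and the labels tell me which copy does what. In the copy labelled C4 and C8, C4 is the central ketene carbon, double-bonded to an oxygen with no label and to C8; C8 is the terminal carbon, carrying one hydrogen and one bromine. In the other copy, C5 is the central carbon and O7 the ketene oxygen, and the terminal carbon, unlabelled, has its own hydrogen and bromine. So one copy reacts across its carbon-carbon double bond and the other across its carbon-oxygen double bond. The remaining double bond of each copy stays a double bond on both sides of the arrow.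

Note for later: C8 joins C5 and O7 joins C4, so C4, C8, C5 and O7 close a four-membered ring with one oxygen in it, drawn as `O=[C:4]1[O:7]/[C:5](=C/Br)[C@H:8]1Br`. In that ring C4 stays a carbonyl carbon, now bonded to O7 as well; C8 is a stereocentre bearing its hydrogen and bromine; C5 bears O7 and a double bond out of the ring to the carbon with the other hydrogen and bromine.

Counted from the separated molecules: electronic energies, gas phase, geometries from B3LYP-D3(BJ)/def2-SVP throughout. At B3LYP-D3(BJ)/def2-SVP this step's barrier is 16.1 kcal/mol, at B3LYP-D3(BJ)/def2-TZVP 17.2 kcal/mol: a move by +1.1 kcal/mol. Over 266 steps of the class, computed alike, that change has a median of +2.5 kcal/mol; its middle eight tenths run from +1.2 kcal/mol to +3.4 kcal/mol: this step lies under the lower end of that span. The barrier at B3LYP-D3(BJ)/def2-SVP with the class's median added came within 1.3 kcal/mol of the barrier at B3LYP-D3(BJ)/def2-TZVP in eight of ten or more of these steps: allow for as much on a next step of the class. For this step the sum did not come within the allowance: 18.6 kcal/mol, 1.4 kcal/mol from its barrier at B3LYP-D3(BJ)/def2-TZVP.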